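`N[C:4](=O)[O:3]N[CH:5]=[O:6]`

The bonds to be made are C5-O3 and C4-O6, and the bond to be broken is C4-O3, in the labelled reaction `N[C:4](=O)[O:3]N[CH:5]=[O:6]>>N[C:4](=O)[O:6][C@@H:5]1N[O:3]1`. Two carbon-oxygen bonds form, a carbon-oxygen bond breaks and a carbon-oxygen double bond becomes a single bond: this pattern the step shares with the other members of its class, steps that start from one molecule, all from two public data sets, all recomputed alike. For the class it counts which bonds change and which of them share an atom, nothing else in the molecule; no member has more than 10 non-hydrogen atoms.

The reactant is an open chain with a carbamoyl group at one end and a formyl group at the other. C4 is the carbonyl carbon of the carbamoyl group, with an amino group and a doubly bonded oxygen on it, and it is also bonded to O3. O3 is joined on its other side to a nitrogen that carries one hydrogen. That nitrogen is bonded to C5, the formyl carbon, which bears one hydrogen and the doubly bonded O6. C4-O3 breaks and C4-O6 forms: the carbamoyl group passes from O3 to O6. C5-O3 forms, and C5-O6 drops to a single bond. At the saddle point the reacting atoms form a ring of four atoms: C4, O3, C5 and O6. New in the product is a three-membered ring of C5, O3 and the nitrogen. O3 now bears its two ring bonds alone, O6 links C5 to C4, and C5 is a stereocentre, drawn with one configuration, that bears O3, O6, the nitrogen and its hydrogen.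

Both barriers are electronic energies in the gas phase, counted from the minimum at the reactant end of the path, on geometries from B3LYP-D3(BJ)/def2-SVP. At M06-2X/def2-TZVP this step's barrier is 71.3 kcal/mol, at ωB97M-V/def2-TZVP 68.6 kcal/mol: a move by -2.7 kcal/mol. The 72 steps of its class computed alike show -3.0 kcal/mol in the median for that change, eight of ten between -3.9 kcal/mol and -2.4 kcal/mol: this step lies inside that span. The barrier at ωB97M-V/def2-TZVP of a next step computed alike is estimated by its barrier at M06-2X/def2-TZVP with the class's median added, give or take 0.9 kcal/mol: in the class itself that held for eight of ten or more of the steps. Left as it stands, this step's 71.3 kcal/mol at M06-2X/def2-TZVP lies 2.7 kcal/mol from its barrier at ωB97M-V/def2-TZVP; the class's median added gives a sum of 68.3 kcal/mol, 0.3 kcal/mol away: within the allowance. This step belongs to the 72 steps counted.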